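When `C#CCC(F)F` meets `C#[N+][CH2-]`, which end of its triple bond goes to which carbon of the other molecule?

Let us stay with the drawing for a while. In `[CH:2]#[N+:4][CH2-:1]` the nitrogen N4 carries the positive formal charge, with C2 triply bonded to it on one side and the negatively charged methylene carbon C1 on the other. In `FC(F)C[C:7]#[CH:6]` the triple bond runs between the terminal carbon C6, which bears a hydrogen, and the inner carbon C7, which bears the difluoroethyl chain.

There are two ways to pair these four carbons. Path 1 is `[CH:2]#[N+:4][CH2-:1].FC(F)C[C:7]#[CH:6]>>FC(F)C[C:7]1=[CH:6][CH:2]=[N:4][CH2:1]1`: C2-C6 forms, and C1-C7 forms. Path 2 is `[CH:2]#[N+:4][CH2-:1].FC(F)C[C:7]#[CH:6]>>FC(F)C[C:7]1=[CH:6][CH2:1][N:4]=[CH:2]1`: C2-C7 forms, and C1-C6 forms. Either way two bonds form and a ring closes, giving `FC(F)C[C:7]1=[CH:6][CH:2]=[N:4][CH2:1]1` on path 1 and `FC(F)C[C:7]1=[CH:6][CH2:1][N:4]=[CH:2]1` on path 2, each with five ring atoms and the chain still attached. Going round the ring from the nitrogen, we meet N4, C2, C6, C7, C1 on path 1 and N4, C2, C7, C6, C1 on path 2. On path 1 the methylene carbon meets the chain-bearing carbon. On path 2 the methylene carbon meets the terminal carbon, and C2 meets the chain-bearing one. C6-C7 and C2-N4 are triple on the left of both drawings and double on the right.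

Three questions stand on the board now. How close have the reacting carbons come at each transition state? How high is each barrier? And what tells the two transition states apart?

We begin with path 1 and its saddle point, where the optimised structure has C2-C6 at 2.42 Å and C1-C7 at 2.47 Å at the transition state of path 1. Path 2 reaches its own saddle point with C2-C7 at 2.45 Å and C1-C6 at 2.44 Å at the transition state of path 2.

Now the heights go on the board. Barriers are counted from the separated molecules; unless something else is named they are given in electronic energy, in the gas phase, at ωB97M-V/def2-TZVP//B3LYP-D3(BJ)/def2-SVP. In the calculation, the barrier in electronic energy above the separated molecules at ωB97M-V/def2-TZVP//B3LYP-D3(BJ)/def2-SVP in the gas phase on path 1, 8.8 kcal/mol, and that on path 2, 8.1 kcal/mol, are about the same. Writing the gap beside them, the barrier in electronic energy above the separated molecules at ωB97M-V/def2-TZVP//B3LYP-D3(BJ)/def2-SVP in the gas phase of path 2 and that of path 1 lie 0.7 kcal/mol apart, which counts as about the same. For the verdict between the two, path 2 and path 1 lie too close to name a winner. Do the products separate the paths? Here the computed result is that the reaction energy in electronic energy between the separate, relaxed molecules of the two sides at ωB97M-V/def2-TZVP//B3LYP-D3(BJ)/def2-SVP in the gas phase on path 1, -96.0 kcal/mol, and that on path 2, -95.8 kcal/mol, are about the same.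

Back to the saddle points, and to the terms we need for them: the charges are IAO charges and the bond orders are of Wiberg's kind, in the IAO basis, at B3LYP-D3(BJ)/def2-SVP. We take the new bonds of path 1 again, now as a pair: C1-C7 at the transition state of path 1, 2.47 Å, is longer than C2-C6, 2.42 Å. Counted as progress of each bond, C1-C7 and C2-C6 are about equally far along at the transition state of path 1. Path 2 has its own pair, where C2-C7 at the transition state of path 2, 2.45 Å, and C1-C6, 2.44 Å, are about the same. Along the two paths, the transition state is early in both paths.

Now the charges. The two paths are about the same in the charge on C2 and the charge on C1, all at the transition state. The two carbons of the former triple bond are where we look next. Here we read a charge of -0.22 e on C6 at the transition state of path 1 and a charge of -0.08 e on C7. Beside these we write a charge of -0.26 e on C6 at the transition state of path 2 and a charge of -0.04 e on C7.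

Last on the board, the barrier in electronic energy above the separated molecules at B3LYP-D3(BJ)/def2-SVP in the gas phase on path 1, 6.6 kcal/mol, and that on path 2, 6.1 kcal/mol, are about the same.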